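`O=C[C:8]1=[CH:9][C@H:3](c2ccccc2)[N:5]=[N:6][CH2:1]1>>O=C[C:8](/[CH:9]=[CH:3]\c1ccccc1)=[CH2:1].[N:5]#[N:6]`

`C[C:8]1=[CH:9][C@H:3](c2ccccc2)[N:5]=[N:6][CH2:1]1>>C[C:8](/[CH:9]=[CH:3]\c1ccccc1)=[CH2:1].[N:5]#[N:6]`

As drawn, from left to right, either reaction is a retro-Diels-Alder loss of dinitrogen from a 3,6-dihydropyridazine to a diene.

Single change between the two: the group on C8 is a formyl group in the formyl member and a methyl group in the methyl member. Each reactant is a six-membered ring with two adjacent nitrogens. Going round the ring: C1 is a methylene bonded to N6 and C8; C8 is double-bonded to C9; C9 is bonded to C3, a stereocentre carrying the phenyl group; C3 is bonded to N5; N5 is double-bonded to N6. Both members break the same two bonds, C3-N5 and C1-N6, and no bond between separate atoms forms. C3-C9 and C8-C1 each rise to a double bond, C9-C8 drops to a single bond, and N6-N5 becomes a triple bond. The varied group sits on C8, an atom at neither end of a breaking bond. C8 is next to C1, whose bond to N6 breaks, and two bonds from C3 by way of C9. Products: dinitrogen and an open-chain diene, with C1 a terminal methylene on C8, C8 carrying the formyl or methyl group, and C9 double-bonded to C3, which keeps the phenyl group.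

The energies at both levels rest on the geometries optimised at B3LYP-D3(BJ)/def2-SVP; both members' barriers are counted from the reactant at its lowest located minimum; every barrier below is an electronic energy in the gas phase; two barriers that lie 1.0 kcal/mol or less apart count as too close to call.

At B3LYP-D3(BJ)/def2-SVP, the formyl member has a barrier of 7.0 kcal/mol and the methyl member one of 10.3 kcal/mol, a gap of 3.3 kcal/mol with the formyl member as the lower.

At B3LYP-D3(BJ)/def2-TZVP the calculation gives 6.0 kcal/mol for the formyl member and 8.9 kcal/mol for the methyl member, a gap of 2.9 kcal/mol with the formyl member as the lower.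

The formyl member's barrier moves by -1.0 kcal/mol from B3LYP-D3(BJ)/def2-SVP to B3LYP-D3(BJ)/def2-TZVP, the methyl member's by -1.4 kcal/mol; the gap, the methyl member's barrier less the formyl member's, goes from +3.3 kcal/mol to +2.9 kcal/mol: a move of 0.4 kcal/mol.

Over 315 counted pairs, made of 253 reactions of this class, 1.6 kcal/mol is the median size of a barrier's move and 0.3 kcal/mol that of a gap's; eight of ten gaps move by 0.7 kcal/mol or less; the order that is called at B3LYP-D3(BJ)/def2-SVP, in 144 pairs, stands at B3LYP-D3(BJ)/def2-TZVP in 123, is turned round in none and is too close to call in 21; this pair is among those counted.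

Turning to a further pair of the class, the gap at B3LYP-D3(BJ)/def2-TZVP is estimated as the gap at B3LYP-D3(BJ)/def2-SVP, plus or minus 0.7 kcal/mol in eight cases of ten; against a gap's 0.3 kcal/mol, a barrier's own median move is 1.6 kcal/mol: twice as much or more; the 0.7 kcal/mol comes from the spread of the gaps' moves and holds nothing of the error of either level.

With 0.4 kcal/mol, the move of this pair's gap lies within the 0.7 kcal/mol that eight of ten keep; the order of the two holds, with the formyl member the lower at B3LYP-D3(BJ)/def2-SVP as at B3LYP-D3(BJ)/def2-TZVP.

How often such an estimate holds was counted on some computed cases of the class; for further cases it may hold less often.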